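`C[C:4]1=[CH:8][CH2:9][CH2:1][CH:5]=[C:10]1c1ccco1.[CH:2]#[CH:7]`

What exactly is being varied? One position changes in this series, the group on C10, and four groups are tried there: 2-furyl, 4-pyridyl, 3-pyridyl and 2-pyridyl. The 2-furyl member, as drawn, serves as the model for all four: `C[C:4]1=[CH:8][CH2:9][CH2:1][CH:5]=[C:10]1c1ccco1.[CH:2]#[CH:7]>>C[c:4]1[cH:8][cH:9][cH:1][cH:5][c:10]1-c1ccco1.[CH2:2]=[CH2:7]`.

What do the members share? Each starts from a six-membered ring with a double bond between C4 and C8 and another between C5 and C10, a methyl group on C4, and two saturated carbons, C9 and C1, bonded to each other. The partner is always `[CH:2]#[CH:7]`. Two bonds form, H9-C2 and H1-C7, and two break, H9-C9 and C1-H1. One hydrogen passes from C9 to C2, and the other passes from C1 to C7. In the 2-furyl member, the products are `Cc1ccccc1-c1ccco1` and `C=C`. The six-membered ring has become a benzene ring, and the triple bond of the partner has become a double bond.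

Where does the variation sit relative to these atoms? C10 carries none of the four bonds. C1 lies two bonds from C10, through C5, and C9 lies three bonds from C10 by either way round the ring.

What differs between the groups can be read from the drawings. Three of them are six-membered rings with one nitrogen: `C[C:4]1=[CH:8][CH2:9][CH2:1][CH:5]=[C:10]1c1ccncc1`, `C[C:4]1=[CH:8][CH2:9][CH2:1][CH:5]=[C:10]1c1cccnc1` and `C[C:4]1=[CH:8][CH2:9][CH2:1][CH:5]=[C:10]1c1ccccn1`. The fourth is a five-membered ring with one oxygen: `C[C:4]1=[CH:8][CH2:9][CH2:1][CH:5]=[C:10]1c1ccco1`. The groups can also be sorted by the place of that ring heteroatom. In the 2-furyl and 2-pyridyl groups, it is bonded directly to the ring carbon attached to C10. In the 3-pyridyl group, one carbon stands between the two, and in the 4-pyridyl group, the nitrogen lies opposite that carbon.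

Does any of this reach the barrier? Two things have to be known: the height of each barrier and the width of their spread. The level is ωB97M-V/def2-TZVP//B3LYP-D3(BJ)/def2-SVP in the gas phase, the energies are given in electronic energy and a barrier is counted from the separated molecules, unless something else is named.

The four groups stand in rising order of the barrier in electronic energy above the separated molecules at ωB97M-V/def2-TZVP//B3LYP-D3(BJ)/def2-SVP in the gas phase: the 4-pyridyl member, 34.2 kcal/mol, and the 2-pyridyl member, 34.3 kcal/mol, and the 3-pyridyl member, 34.3 kcal/mol, and the 2-furyl member, 34.4 kcal/mol, about the same. Across the four, the calculation finds a range of 0.2 kcal/mol between the lowest and the highest value of the barrier in electronic energy above the separated molecules at ωB97M-V/def2-TZVP//B3LYP-D3(BJ)/def2-SVP in the gas phase in the series.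

Does anything else change from group to group? One quantity at a time, and the energy of the whole reaction comes next. The four members line up in rising order of the reaction energy in electronic energy between the separate, relaxed molecules of the two sides at ωB97M-V/def2-TZVP//B3LYP-D3(BJ)/def2-SVP in the gas phase: the 2-furyl member, -49.9 kcal/mol, and the 2-pyridyl member, -49.6 kcal/mol, and the 3-pyridyl member, -49.6 kcal/mol, and the 4-pyridyl member, -49.6 kcal/mol, about the same.

The saddle point itself remains to be examined. How far have the four bonds come there? The terms need fixing here: by bond order is meant the Wiberg bond order in the IAO basis, at B3LYP-D3(BJ)/def2-SVP. For the series as a whole, the transition state is early in all four members.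

Are the two travelling hydrogens treated alike within a member? The optimised structure of the 2-furyl member has H9-C2 at 1.52 Å and H1-C7 at 1.50 Å and H9-C9 at 1.25 Å and C1-H1 at 1.26 Å at the transition state of the 2-furyl member. Bond by bond, H9-C2 stands at 32% of its change in bond order, and C1-H1 stands at 37% of its change in bond order. Does that gap between two percentages stand as a real difference? C1-H1 and H9-C2 are about equally far along at the transition state of the 2-furyl member.

What of the nitrogen rings, with their three placings of the heteroatom? The 4-pyridyl member has H9-C2 at 1.52 Å and H1-C7 at 1.51 Å and H9-C9 at 1.25 Å and C1-H1 at 1.26 Å at the transition state of the 4-pyridyl member, and at the transition state of the 4-pyridyl member, H9-C2, H1-C7, H9-C9 and C1-H1 are about equally far along. The 3-pyridyl member shows H9-C2 at 1.51 Å and H1-C7 at 1.52 Å and H9-C9 at 1.25 Å and C1-H1 at 1.25 Å at the transition state of the 3-pyridyl member; for this group, at the transition state of the 3-pyridyl member, H9-C2, H1-C7, H9-C9 and C1-H1 are about equally far along. The 2-pyridyl member, with its nitrogen bonded to the ring carbon attached to C10, has H9-C2 at 1.52 Å and H1-C7 at 1.51 Å and H9-C9 at 1.25 Å and C1-H1 at 1.26 Å at the transition state of the 2-pyridyl member, and H9-C2, H1-C7, H9-C9 and C1-H1 are about equally far along at the transition state of the 2-pyridyl member.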